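Exam question: follow the step `COC(=O)[N:3]=[N+:4]=[N-:6].O=C(C(F)(F)F)[C:2]1=[CH:8]CCC1>>COC(=O)[N:3]1[N:4]=[N:6][C@H:8]2CCC[C@@:2]12C(=O)C(F)(F)F` from the reactant end to the product end, and state which bonds change, where the transition state lies and how high the barrier stands.

At the reactant end stand two molecules. The azide `COC(=O)[N:3]=[N+:4]=[N-:6]` is a chain of three nitrogen atoms, N3, N4 and N6. N3 carries the methoxycarbonyl group, N6 is the terminal atom, and the formal charges are plus on N4 and minus on N6. The alkene `O=C(C(F)(F)F)[C:2]1=[CH:8]CCC1` is a five-membered carbon ring with the double bond C2-C8. C2 carries the trifluoroacetyl group, and C8 carries one hydrogen atom.

As drawn, from left to right, this step is a 1,3-dipolar cycloaddition of an azide to an alkene.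

Comparing the two sides of the drawing gives the bonds. Two bonds form: N3-C2 and N6-C8. Each joins one end of the nitrogen chain to one carbon of the double bond: N3 goes to C2, the carbon with the trifluoroacetyl group, and N6 goes to C8, the carbon with the hydrogen. C2-C8 drops to a single bond, and N3-N4 drops to a single bond. The drawn product is a bicycle, in which a new five-membered ring holding three nitrogen atoms is fused to the carbon ring.

The path can now be followed. What follows is electronic energy at B3LYP-D3(BJ)/def2-SVP in the gas phase, with each barrier counted from the complex of the two partners, wherever nothing else is named. The bond orders are of Wiberg's kind, in the IAO basis and the charges are IAO charges.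

The pairs to look at are N3 with C2 and N6 with C8: once 25% of the stretch of the path in which the bonds change lies behind, the electronic energy at B3LYP-D3(BJ)/def2-SVP in the gas phase has come to 18.2 kcal/mol above the complex of the two partners; N3-C2 measures 2.35 Å (bond order 0.13), N6-C8 measures 2.26 Å (0.20).

Where does the transition state lie? The transition state lies at 43% of the stretch of the path in which the bonds change. The reacting atoms form a ring of five atoms there, and the structure is s-trans: the oxygen of the non-reacting carbonyl group on C2 stands on the side of its bond to C2 away from the double bond C2-C8.

How high is the barrier? The calculation gives a 21.0 kcal/mol barrier at B3LYP-D3(BJ)/def2-SVP in the gas phase, in electronic energy, above the complex of the two partners, and beside it stands a 25.6 kcal/mol barrier at ωB97M-V/def2-TZVP//B3LYP-D3(BJ)/def2-SVP in the gas phase, in electronic energy, above the complex of the two partners.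

How far have the two forming bonds come at the transition state? At the transition state the two forming bonds stand, on average, at 37% of their change in bond order; under 40% counts as early and over 60% as late, so it is early; the per cent of the stretch measures something else, the place on the way. Along the path the bonds change in one stage.

Look again at N3-C2 and N6-C8: once 49% of the stretch of the path in which the bonds change lies behind, the electronic energy at B3LYP-D3(BJ)/def2-SVP in the gas phase has come to 20.6 kcal/mol above the complex of the two partners; N3-C2 measures 2.15 Å (bond order 0.34), N6-C8 measures 1.93 Å (0.52).

The point at 49% of that stretch is not the path's end: its energy stands 38.9 kcal/mol above the minimum at the product end of the path. The step has a -18.3 kcal/mol reaction energy at B3LYP-D3(BJ)/def2-SVP in the gas phase, in electronic energy, between the minima at the two ends of the path.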